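`N#Cc1ccc([C:9]([CH:8]=[CH2:4])=[N+:2]=[N-:7])cc1`

Look at C9 in the drawing and you find three things on it: a benzene ring with a cyano group at the para position, the diazo unit, running N2 then N7, and the vinyl group, running C8 then C4. N2 carries the formal positive charge, N7 the negative one. Here is the step as drawn: `N#Cc1ccc([C:9]([CH:8]=[CH2:4])=[N+:2]=[N-:7])cc1>>N#Cc1ccc([C:9]2=[CH:8][CH2:4][N:7]=[N:2]2)cc1`.

What has to change? C4-N7 forms, and that one new bond closes a ring. Count the ring of the product and you get five atoms: C9, C8, C4, N7 and N2. C4-C8 and C9-N2 drop to single bonds, and C8-C9 rises to a double bond. The cyano-bearing ring stays on C9 throughout. As drawn, from left to right, this step is a 1,5-electrocyclisation of a vinyldiazo compound to a 3H-pyrazole.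

Where do the structures come from? The saddle point and the minima on both sides were optimised at B3LYP-D3(BJ)/def2-SVP, and every other level here is a single point on those geometries. So you have two questions. How high is the barrier at each level? And how large is the shift from the geometry's own level to each of the others?

Let us fix the convention. What follows is electronic energy at B3LYP-D3(BJ)/def2-SVP in the gas phase wherever nothing else is named, with each barrier counted from the reactant at its lowest located minimum. For this saddle point, the calculation gives a barrier of 24.1 kcal/mol in electronic energy above the reactant at its lowest located minimum at B3LYP-D3(BJ)/def2-SVP in the gas phase. The first single point brings a barrier of 25.9 kcal/mol in electronic energy above the reactant at its lowest located minimum at M06-2X/6-31G(d)//B3LYP-D3(BJ)/def2-SVP in the gas phase. The second one brings a barrier of 24.9 kcal/mol in electronic energy above the reactant at its lowest located minimum at ωB97M-V/def2-TZVP//B3LYP-D3(BJ)/def2-SVP in the gas phase.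

Now the two ends of the step. What does the closed ring stand at, relative to the open chain? The geometry's own level has a reaction energy in electronic energy between the separate, relaxed molecules of the two sides at B3LYP-D3(BJ)/def2-SVP in the gas phase that comes to -7.9 kcal/mol. The first single point has a reaction energy in electronic energy between the separate, relaxed molecules of the two sides at M06-2X/6-31G(d)//B3LYP-D3(BJ)/def2-SVP in the gas phase that comes to -14.8 kcal/mol. The second has a reaction energy in electronic energy between the separate, relaxed molecules of the two sides at ωB97M-V/def2-TZVP//B3LYP-D3(BJ)/def2-SVP in the gas phase that comes to -14.7 kcal/mol.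

Back to the barrier, and to the shifts, taken in the same order of levels. What does the first single point do? Going from B3LYP-D3(BJ)/def2-SVP to M06-2X/6-31G(d)//B3LYP-D3(BJ)/def2-SVP, in electronic energy in the gas phase, raises the barrier, counted from the reactant at its lowest located minimum, by 1.9 kcal/mol. And the second? Going from B3LYP-D3(BJ)/def2-SVP to ωB97M-V/def2-TZVP//B3LYP-D3(BJ)/def2-SVP, in electronic energy in the gas phase, moves the barrier, counted from the reactant at its lowest located minimum, by 0.9 kcal/mol, which counts as about the same.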